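On seeing `N#CC[N:3]=[N+:7]=[N-:1].C[C:2]#[C:6]C1OCCO1>>C[c:2]1[n:3](CC#N)[n:7][n:1][c:6]1C1OCCO1`, the forecaster thought that the cyanomethyl group on N3 would pull electron density out of the azide and lower its highest occupied orbital. The step drawn here, read from left to right, is a 1,3-dipolar cycloaddition of an azide to an alkyne. Partner A is `N#CC[N:3]=[N+:7]=[N-:1]`, which bears N1, N3 and N7, and partner B is `C[C:2]#[C:6]C1OCCO1`, which bears C2 and C6.

Let us read the board slowly, because everything that comes later hangs on these atoms. N1 is the terminal nitrogen of the chain, N7 is the central one, and N3 carries the cyanomethyl group. C2 carries the methyl group, and C6 carries the five-membered ring with its two oxygens. We have two new bonds to draw, N3-C2 and N1-C6. What closes is a ring of five atoms, three of them nitrogen and two of them carbon.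

Now we go back to the forecaster's line of thought and follow it through. The forecaster reasoned that the lowered orbital would do little for an electron-rich alkyne. The forecaster judged the alkyne to be nearly unactivated, with neither end expected to act as a strong donor or acceptor. The forecaster inferred a value for the barrier above the complex of the two partners from the lack of any carbonyl acceptor on the alkyne.

The forecaster mistook N1 for the more nucleophilic end, which in an azide is the substituted nitrogen, here N3. The forecaster also took C6 to be slightly poorer in electrons because of the two oxygens one atom away, though the poorer alkyne carbon is probably C2 instead. On the forecaster's premises, N1-C6 should be the shorter of the two forming bonds at the saddle point, and N3-C2 should be the longer one. The forecaster concluded that the transition state should be central, sitting between reactants and product.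

We leave those expectations on the board and turn to the calculation. Along the path the bonds change in one stage. So there is one saddle point to look at, and it has a single imaginary frequency of 366i cm-1.

Let us take the two forming bonds one at a time. The optimised structure has N3-C2 measuring 2.29 Å at the transition state. The forecast of 2.30 Å for N3-C2 came out 0.01 Å too long, which counts as a hit. The same structure has N1-C6 measuring 2.13 Å. The forecast of 2.15 Å for N1-C6 came out 0.02 Å too long, which counts as a hit. Once the ring has closed, we find N3-C2 measuring 1.36 Å at the product end of the path and N1-C6 measuring 1.36 Å.

What does the motion over the saddle point look like? We ask the imaginary mode itself. Of the stretching of the two forming bonds in the imaginary mode, N3-C2 makes up 35%. Of the stretching of the two forming bonds in the imaginary mode, N1-C6 makes up 65%.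

Distances are one ruler, and electrons give us another. For the bonds themselves, by bond order is meant the Wiberg bond order in the IAO basis, by charge the IAO charge, at B3LYP-D3(BJ)/def2-SVP. The saddle point carries a bond order of 0.23 for N3-C2 at the transition state and a bond order of 0.30 for N1-C6. Among the bonds already present in the partners, the same point carries a bond order of 2.13 for N7-N1 and a bond order of 2.48 for C2-C6. Let us now put the new bonds on a common scale. N3-C2 has made 18% of its change in bond order, and N1-C6 has made 23% of its change in bond order. At the transition state, N1-C6 and N3-C2 are about equally far along, and the calculation reports a synchronicity of 0.89 at the transition state. The two forming bonds have made 20% of their change in bond order on average at the transition state. On the position of the saddle point along the path, the blind forecast that the transition state would be central does not hold: the saddle point is early.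

Next we want to know which way electrons move between the partners, so we write the frontier orbitals side by side. Partner A has the HOMO of partner A at -7.9 eV at B3LYP-D3(BJ)/def2-SVP and the LUMO of partner A at -1.6 eV at B3LYP-D3(BJ)/def2-SVP. Partner B has the HOMO of partner B at -6.9 eV at B3LYP-D3(BJ)/def2-SVP and the LUMO of partner B at 0.9 eV at B3LYP-D3(BJ)/def2-SVP. The gap from the HOMO of partner A to the LUMO of partner B at B3LYP-D3(BJ)/def2-SVP, 8.7 eV, is larger than the gap from the HOMO of partner B to the LUMO of partner A at B3LYP-D3(BJ)/def2-SVP, 5.4 eV.

What about the charge itself? Partner B has given up 0.06 e of charge at the transition state, and partner A has taken up 0.06 e of charge at the transition state. We can follow it at the atoms, and we take the forming bond N3-C2 as our example. Its nitrogen end runs from -0.30 e on N3 at the reactant end of the path to -0.24 e on N3 at the transition state. Its carbon end runs from -0.02 e on C2 at the reactant end of the path to 0.02 e on C2 at the transition state.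

That leaves the energy, which we have kept for the end of the board. Here the level is ωB97M-V/def2-TZVP//B3LYP-D3(BJ)/def2-SVP in the gas phase, energies are told in electronic energy with zero-point energy and a barrier is measured from the complex of the two partners, save where something else is named. The whole step comes with a -67.3 kcal/mol reaction energy at ωB97M-V/def2-TZVP//B3LYP-D3(BJ)/def2-SVP in the gas phase, in electronic energy with zero-point energy, between the minima at the two ends of the path. For the climb to the saddle point, the calculation gives a 24.4 kcal/mol barrier at ωB97M-V/def2-TZVP//B3LYP-D3(BJ)/def2-SVP in the gas phase, in electronic energy with zero-point energy, above the complex of the two partners. The blind forecast of 27.0 kcal/mol for the barrier in electronic energy with zero-point energy above the complex of the two partners at ωB97M-V/def2-TZVP//B3LYP-D3(BJ)/def2-SVP in the gas phase came out 2.6 kcal/mol too high.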